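`[CH:9]#[N+:6][CH2-:2].C[C:1](C)=[CH:7]CC#N`

One group is swapped and nothing else: the cyanomethyl group on C7 in `[CH:9]#[N+:6][CH2-:2].C[C:1](C)=[CH:7]CC#N>>C[C:1]1(C)[CH2:2][N:6]=[CH:9][C@H:7]1CC#N` becomes a trifluoromethyl group on C7 in `[CH:9]#[N+:6][CH2-:2].C[C:1](C)=[CH:7]C(F)(F)F>>C[C:1]1(C)[CH2:2][N:6]=[CH:9][C@H:7]1C(F)(F)F`. The partner `[CH:9]#[N+:6][CH2-:2]` is the same in both reactions, and so are the two methyl groups on C1. Reading the labels across, C9 of that partner bonds to C7, its methylene end C2 bonds to C1, and N6 ends up in the ring between C2 and C9. Two bonds form, C9-C7 and C2-C1, the C7-C1 double bond drops to a single bond, and the N6-C9 triple bond drops to a double bond. The swapped group sits directly on C7, an atom that gains a bond, and C1, which gains the other new bond, stands next to it.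

Anyone planning this swap has three things to ask. How high is the barrier with each group? Does the new bond at C7 come along differently from the one at C1? Does the step end in a different place?

Start with the barriers. For all the energies, here the level is ωB97M-V/def2-TZVP//B3LYP-D3(BJ)/def2-SVP in the gas phase, energies are told in electronic energy and a barrier is measured from the separated molecules, save where something else is named. Going from the trifluoromethyl member to the cyanomethyl member raises the barrier in electronic energy above the separated molecules at ωB97M-V/def2-TZVP//B3LYP-D3(BJ)/def2-SVP in the gas phase by 1.3 kcal/mol, from 7.8 kcal/mol to 9.1 kcal/mol.

Now the transition state of each member, starting from the atom that carries the swapped group. The bond at that atom is C9-C7, and the other new bond is C2-C1. To follow these two, bond orders are Wiberg bond orders in the IAO basis, at B3LYP-D3(BJ)/def2-SVP. The two members are about the same in the mean share of their change in bond order that the two forming bonds have made, the share of its change in bond order that C9-C7 has made, the share of its change in bond order that C2-C1 has made and the synchronicity, all at the transition state. Where on the path do the two transition states stand? The transition state is early in both members.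

With the trifluoromethyl group on C7, which of the two new bonds has come further? C2-C1 and C9-C7 are about equally far along at the transition state of the trifluoromethyl member. And with the cyanomethyl group on C7? At the transition state of the cyanomethyl member, C2-C1 and C9-C7 are about equally far along.

Where does each step end? Both products carry the swapped group on C7, now a ring atom. The reaction energy in electronic energy between the separate, relaxed molecules of the two sides at ωB97M-V/def2-TZVP//B3LYP-D3(BJ)/def2-SVP in the gas phase for the trifluoromethyl member, -74.9 kcal/mol, and that for the cyanomethyl member, -74.3 kcal/mol, are about the same.

One more look goes to the barriers, this time at the level used for the geometries. The barrier in electronic energy above the separated molecules at B3LYP-D3(BJ)/def2-SVP in the gas phase for the trifluoromethyl member, 4.3 kcal/mol, is lower than that for the cyanomethyl member, 6.1 kcal/mol.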